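What happens to the atoms when this azide meets this alkyne?

Let us begin at the reactant end of the path, with the structures themselves: `C[N:9]=[N+:1]=[N-:7].C[C:2]#[C:5]c1cc(F)cc(F)c1>>C[n:9]1[n:1][n:7][c:2](C)[c:5]1-c1cc(F)cc(F)c1`.

Take the left side of the arrow. The azide is a chain of three nitrogens, N9, N1 and N7. N9 carries a methyl group, N1 carries the positive formal charge, and N7, at the open end of the chain, carries the negative one. The alkyne has a triple bond between C2 and C5. C2 carries a methyl group, and C5 carries a benzene ring with a fluorine atom on each of its two meta positions.

Now the right side. The molecule there holds a five-membered ring of three nitrogens and two carbons. Count around that ring and you go N9, N1, N7, C2, C5 and back to N9. N9 is bonded to C5 there, and N7 to C2. So two bonds form, N9-C5 and N7-C2. Each joins an end of the azide chain to one carbon of the alkyne, and the methyl groups and the ring with the fluorines stay where they are on N9, C2 and C5.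

As drawn, from left to right, this step is a 1,3-dipolar cycloaddition of an azide to an alkyne.

The rest is a walk along the path, and we need to agree on our terms for that walk. By bond order is meant the Wiberg bond order in the IAO basis, by charge the IAO charge. Barriers are counted from the complex of the two partners; unless something else is named they are given in electronic energy, in the gas phase, at B3LYP-D3(BJ)/def2-SVP.

The atoms to watch are N9 and C5 as one pair, N7 and C2 as the other. 3% into the stretch of the path in which the bonds change, the electronic energy at B3LYP-D3(BJ)/def2-SVP in the gas phase stands at 15.6 kcal/mol above the complex of the two partners; N9-C5 is 2.46 Å long (bond order 0.07), N7-C2 is 2.48 Å long (0.08).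

Where does the transition state lie? The transition state lies at 29% of the stretch of the path in which the bonds change. Judged by how far the bond changes have come at the transition state, 22% on average (under 40% early, over 60% late), the transition state is early; the per cent of the stretch says where it lies on the way, which is another measure.

How high is the barrier there? The climb comes out as a barrier in electronic energy above the complex of the two partners at B3LYP-D3(BJ)/def2-SVP in the gas phase that comes to 21.6 kcal/mol. Beside it stands a barrier in electronic energy above the complex of the two partners at ωB97M-V/def2-TZVP//B3LYP-D3(BJ)/def2-SVP in the gas phase that comes to 24.8 kcal/mol. The path has a single stage.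

What do N9-C5 and N7-C2 look like once the path has passed the transition state? 76% into the stretch of the path in which the bonds change, the electronic energy at B3LYP-D3(BJ)/def2-SVP in the gas phase stands at 18.5 kcal/mol below the complex of the two partners; N9-C5 is 1.74 Å long (bond order 0.87), N7-C2 is 1.55 Å long (1.04).

The point at 76% of that stretch is not the path's end: its energy stands 46.4 kcal/mol above the minimum at the product end of the path. The calculation finds a reaction energy in electronic energy between the minima at the two ends of the path at B3LYP-D3(BJ)/def2-SVP in the gas phase that comes to -64.9 kcal/mol.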